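`C[C:4]12O[CH:3]1[C:7](C)(CO)[O:5]2`

Two bonds have to go: C4-C3 breaks and C7-O5 breaks. What stays between these four atoms changes too: C7-C3 rises to a double bond, and C4-O5 rises to a double bond.

What does that do to the skeleton? The reactant `C[C:4]12O[CH:3]1[C:7](C)(CO)[O:5]2` is bicyclic. C4, C3, C7 and O5 make up a four-membered ring, and a further oxygen bridges C4 and C3. C4 carries a methyl group; C7 carries a methyl group and a hydroxymethyl group. Once the two bonds are gone, the bridging oxygen is the only link left between C4 and C3, and both rings are open. The product `C[C:4](O/[CH:3]=[C:7](/C)CO)=[O:5]` is an acetate ester of an enol, with O5 as its carbonyl oxygen.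

What does the saddle point look like? There the reacting atoms form a ring of four atoms: C4, C3, C7 and O5. The saddle point and the minima on both sides of it were optimised at B3LYP-D3(BJ)/def2-SVP in the gas phase; each of the other levels is a single point on those geometries.

How high is the barrier, and how much does the number move when the level changes? A convention has to stand ahead of any answer: energies are given in electronic energy at B3LYP-D3(BJ)/def2-SVP in the gas phase, unless something else is named, and a barrier is counted from the minimum at the reactant end of the path.

What does the dispersion term do by itself? The calculation gives a direct reply: at B3LYP-D3(BJ)/def2-SVP, in electronic energy, the D3(BJ) dispersion term moves the barrier, counted from the minimum at the reactant end of the path, by 0.5 kcal/mol, which counts as about the same.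

What happens on going to the next level by name? Here going from B3LYP-D3(BJ)/def2-SVP to M06-2X/def2-TZVP//B3LYP-D3(BJ)/def2-SVP, in electronic energy in the gas phase, raises the barrier, counted from the minimum at the reactant end of the path, by 5.6 kcal/mol.

And the remaining level? In the calculation, going from B3LYP-D3(BJ)/def2-SVP to ωB97M-V/def2-TZVP//B3LYP-D3(BJ)/def2-SVP, in electronic energy in the gas phase, raises the barrier, counted from the minimum at the reactant end of the path, by 3.6 kcal/mol.

Where do the barriers themselves stand, level by level? The calculation gives a barrier of 36.6 kcal/mol in electronic energy above the minimum at the reactant end of the path at B3LYP-D3(BJ)/def2-SVP in the gas phase. With the dispersion term left out it gives a barrier of 37.1 kcal/mol in electronic energy above the minimum at the reactant end of the path at B3LYP/def2-SVP//B3LYP-D3(BJ)/def2-SVP in the gas phase. Next comes a barrier of 42.2 kcal/mol in electronic energy above the minimum at the reactant end of the path at M06-2X/def2-TZVP//B3LYP-D3(BJ)/def2-SVP in the gas phase. The row closes with a barrier of 40.1 kcal/mol in electronic energy above the minimum at the reactant end of the path at ωB97M-V/def2-TZVP//B3LYP-D3(BJ)/def2-SVP in the gas phase.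

What of the energy between the two ends of the path? The calculation gives a reaction energy of -40.5 kcal/mol in electronic energy between the minima at the two ends of the path at B3LYP-D3(BJ)/def2-SVP in the gas phase. Beside it stands a reaction energy of -40.7 kcal/mol in electronic energy between the minima at the two ends of the path at B3LYP/def2-SVP//B3LYP-D3(BJ)/def2-SVP in the gas phase. Then comes a reaction energy of -35.8 kcal/mol in electronic energy between the minima at the two ends of the path at M06-2X/def2-TZVP//B3LYP-D3(BJ)/def2-SVP in the gas phase. For the remaining level the calculation gives a reaction energy of -35.1 kcal/mol in electronic energy between the minima at the two ends of the path at ωB97M-V/def2-TZVP//B3LYP-D3(BJ)/def2-SVP in the gas phase.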